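`[CH:6]#[N+:2][NH-:1].c1coc([C:8]#[CH:3])c1`

Let us start with the ring of five atoms at the saddle point, N1, N2, C6, C8 and C3, and write the step beside it on the board: `[CH:6]#[N+:2][NH-:1].c1coc([C:8]#[CH:3])c1>>c1coc(-[c:8]2[cH:6][n:2][nH:1][cH:3]2)c1`. We read the left side atom by atom. One molecule is a chain of three heavy atoms, C6, N2 and N1. C6-N2 is drawn as a triple bond, N2 has a positive formal charge, and N1 has a negative one and carries a hydrogen. The other molecule has a furan ring with a two-carbon arm on it. C8 is the arm's carbon attached to the furan ring, C3 is its end carbon with a hydrogen, and C8-C3 is drawn as a triple bond.

Two bonds form, C6-C8 and N1-C3. The product has a new five-membered ring, and the furan ring stays attached at C8. The step drawn here, read from left to right, is a 1,3-dipolar cycloaddition of a nitrile imine to an alkyne.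

So we have two open questions on the board. How high is the barrier of this step, and how far does that number differ from one level to another? The saddle point and the minima on both sides are optimised at B3LYP-D3(BJ)/def2-SVP, and each other level we use is a single point on those structures. The level is B3LYP-D3(BJ)/def2-SVP in the gas phase, the energies are given in electronic energy and a barrier is counted from the separated molecules, unless something else is named.

Let us take the shifts before the barriers themselves. We begin with the same functional and another basis set. Going from B3LYP-D3(BJ)/def2-SVP to B3LYP-D3(BJ)/def2-TZVP//B3LYP-D3(BJ)/def2-SVP, in electronic energy in the gas phase, raises the barrier, counted from the separated molecules, by 2.4 kcal/mol. Now we keep that basis set and change to a second functional. Going from B3LYP-D3(BJ)/def2-SVP to ωB97M-V/def2-TZVP//B3LYP-D3(BJ)/def2-SVP, in electronic energy in the gas phase, raises the barrier, counted from the separated molecules, by 2.7 kcal/mol. Our last level has a third functional and a basis set of its own. Going from B3LYP-D3(BJ)/def2-SVP to ωB97X-D/6-311+G(d,p)//B3LYP-D3(BJ)/def2-SVP, in electronic energy in the gas phase, raises the barrier, counted from the separated molecules, by 3.3 kcal/mol.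

Now we write the barriers in a column, in the same order. Our starting entry is a barrier that comes to 4.8 kcal/mol above the separated molecules, in electronic energy at B3LYP-D3(BJ)/def2-SVP in the gas phase. Next on the board comes a barrier that comes to 7.2 kcal/mol above the separated molecules, in electronic energy at B3LYP-D3(BJ)/def2-TZVP//B3LYP-D3(BJ)/def2-SVP in the gas phase. Below it we write a barrier that comes to 7.5 kcal/mol above the separated molecules, in electronic energy at ωB97M-V/def2-TZVP//B3LYP-D3(BJ)/def2-SVP in the gas phase. The column closes with a barrier that comes to 8.1 kcal/mol above the separated molecules, in electronic energy at ωB97X-D/6-311+G(d,p)//B3LYP-D3(BJ)/def2-SVP in the gas phase.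

What separates the two ends of the step, the two molecules on the left and the product on the right? We make a second column for that. It opens with a reaction energy that comes to -111.3 kcal/mol between the separate, relaxed molecules of the two sides, in electronic energy at B3LYP-D3(BJ)/def2-SVP in the gas phase. Under that entry stands a reaction energy that comes to -103.2 kcal/mol between the separate, relaxed molecules of the two sides, in electronic energy at B3LYP-D3(BJ)/def2-TZVP//B3LYP-D3(BJ)/def2-SVP in the gas phase. The third line is a reaction energy that comes to -112.8 kcal/mol between the separate, relaxed molecules of the two sides, in electronic energy at ωB97M-V/def2-TZVP//B3LYP-D3(BJ)/def2-SVP in the gas phase. Our final line is a reaction energy that comes to -113.6 kcal/mol between the separate, relaxed molecules of the two sides, in electronic energy at ωB97X-D/6-311+G(d,p)//B3LYP-D3(BJ)/def2-SVP in the gas phase.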